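The diene `[CH2:7]=[CH:9]/[CH:1]=[CH:4]/C1CC1` carries a cyclopropyl group on C4, while its other end, C7, is a bare methylene. In `O=C1[CH:8]=[CH:2]C(=O)O1` the carbons C2 and C8 each sit next to a carbonyl group of the anhydride ring.

Which bonds must change? C7-C8 forms and C4-C2 forms. C9-C1 rises to a double bond. C7-C9, C1-C4 and C8-C2 each drop to a single bond. The reacting atoms make up a ring of six atoms at the transition state, whose shape is exo, and the result is `O=C1OC(=O)[C@H]2CC=C[C@H](C3CC3)[C@@H]12`.

How high should the saddle point lie? The forecaster reasoned that the two carbonyl groups beside C2 and C8 make the anhydride a strong acceptor. It thought that the cyclopropyl group on C4 would act as a donor and would help the diene somewhat. The forecaster judged that the exo path should lie toward the top of the range it had in mind for such a cycloaddition. For the reaction energy the forecaster argued that two pi bonds would be traded for two sigma bonds, and it expected a product that pays nothing extra for its new rings.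

Before any energy a convention is needed: the level is ωB97M-V/def2-TZVP//B3LYP-D3(BJ)/def2-SVP in the gas phase and the energies are given in electronic energy, unless something else is named; a barrier is counted from the separated molecules. The calculation finds a 13.5 kcal/mol barrier in electronic energy above the separated molecules at ωB97M-V/def2-TZVP//B3LYP-D3(BJ)/def2-SVP in the gas phase. On the height of the saddle point, the blind forecast of 14.0 kcal/mol for the barrier in electronic energy above the separated molecules at ωB97M-V/def2-TZVP//B3LYP-D3(BJ)/def2-SVP in the gas phase came out 0.5 kcal/mol too high, which counts as a hit. Across the whole step there is a reaction energy in electronic energy between the separate, relaxed molecules of the two sides at ωB97M-V/def2-TZVP//B3LYP-D3(BJ)/def2-SVP in the gas phase that comes to -44.4 kcal/mol. The blind forecast of -40.0 kcal/mol for the reaction energy in electronic energy between the separate, relaxed molecules of the two sides at ωB97M-V/def2-TZVP//B3LYP-D3(BJ)/def2-SVP in the gas phase came out 4.4 kcal/mol too high.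

What becomes of the barrier when the kind of energy changes? With the vibrational ground level included, the same saddle point has a 15.4 kcal/mol barrier in electronic energy with zero-point energy above the separated molecules at ωB97M-V/def2-TZVP//B3LYP-D3(BJ)/def2-SVP in the gas phase. The enthalpy of activation is the difference in heat content between the transition state and its starting point, thermal terms included. Here it comes out as a 14.6 kcal/mol barrier in enthalpy above the separated molecules at ωB97M-V/def2-TZVP//B3LYP-D3(BJ)/def2-SVP in the gas phase.

The free energy is the next kind. In the harmonic treatment the result is a 28.4 kcal/mol barrier in free energy (harmonic, 1 atm) above the separated molecules at ωB97M-V/def2-TZVP//B3LYP-D3(BJ)/def2-SVP in the gas phase. Treating the low modes differently yields a 29.1 kcal/mol barrier in free energy (low modes after Grimme, 1 atm) above the separated molecules at ωB97M-V/def2-TZVP//B3LYP-D3(BJ)/def2-SVP in the gas phase. Changing the standard state as well leaves a 27.2 kcal/mol barrier in free energy (low modes after Grimme, 1 M) above the separated molecules at ωB97M-V/def2-TZVP//B3LYP-D3(BJ)/def2-SVP in the gas phase.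

From where is the count taken? The two partners can form a complex, and this is a second possible starting point. Counted from there, the optimised structures give a 15.4 kcal/mol barrier in electronic energy above the complex of the two partners at ωB97M-V/def2-TZVP//B3LYP-D3(BJ)/def2-SVP in the gas phase.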